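On seeing `O=C(c1ccc(cc1)OC)/C=C/[c:2]1[cH:6][c:11](n[c:7]([n:9]1)O)[O:4][C:5](C)(C)[CH:8]=[CH2:1]>>[C:2]1(=[N:9][C:7](O)=N[C:11]([C@H:6]1[CH2:1][CH:8]=[C:5](C)C)=[O:4])/C=C/C(c1ccc(cc1)OC)=O`, the forecaster pictured one concerted act, with C1 attacking C6 and C5-O4 breaking. Read left to right, the step is the Claisen rearrangement of an allyl aryl ether. In the reactant, O4 links C11 of the ring to the tertiary carbon C5, which bears two methyl groups and the vinyl group C1-C8. C6 carries a hydrogen and lies between C11 and C2, and C2 bears the enone chain. In the product, C1-C6 forms and C5-O4 breaks. O4-C11 becomes double, C8-C5 rises to a double bond, and C1-C8 falls to a single bond. Within the ring, C11-C6 and C6-C2 drop to single bonds, C2-N9 becomes double, and N9-C7 turns into a single bond.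

The forecaster reasoned that loss of the ring's aromatic character would make the step costly. It argued that this ring should have less aromatic stabilization than a benzene ring. It also expected the amide-like carbonyl at C11 to reduce the penalty. C6 was expected to be the most nucleophilic ring position, and that should help too. The two methyl groups on C5 should matter most. The forecaster reasoned that they would weaken the carbon-oxygen bond and stabilize positive and radical character at C5. They should also give a more substituted alkene in the product. The forecaster concluded that the barrier would fall below that of the unsubstituted allyl ether. For the transition state, the forecaster pictured a dissociative, bis-allyl-like structure. It expected strong stretching of C5-O4 because the tertiary centre should cleave easily. C1-C6 should be somewhat longer, with bond breaking running ahead of bond making.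

Both geometries and energies rest on OrbMol v2 (a neural network potential). The zero is the minimum on the reactant side, with gas-phase electronic energy. For this step the computation finds a barrier that comes to 36.1 kcal/mol. The blind forecast of 29.0 kcal/mol for the barrier turned out 7.1 kcal/mol too low. The overall energy change is a reaction energy that comes to 9.6 kcal/mol between the minima at either end. The path was traced from a single initial conformer.

The bonds of the ring come next. The Wiberg bond orders are those of GFN2-xTB. Around C6, the computed structure shows a C11-C6 bond order of 1.15 in the transition state and a C6-C2 bond order of 1.27. On the nitrogen side of the ring, it holds a C2-N9 bond order of 1.44 and an N9-C7 bond order of 1.24. Outside the ring, the optimised structure has an O4-C11 bond order of 1.50, a C8-C5 bond order of 1.40 and a C1-C8 bond order of 1.50.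

Now the two bonds that form and break. The calculation places C1-C6 at 1.56 Å at the path's end. The same bond shows a C1-C6 bond order of 0.31 at the transition state and C1-C6 at 2.23 Å at the transition state. The guess of 2.40 Å for C1-C6 was 0.17 Å too long. The breaking bond stands with C5-O4 at 1.47 Å at the path's start. That bond shows a C5-O4 bond order of 0.20 at the transition state and C5-O4 at 2.21 Å at the transition state. The guess of 2.30 Å for C5-O4 turned out 0.09 Å too long. The potential mimics ωB97M-V with def2-TZVPD. A correction fitted to DFT on similar steps lowered the energy of the saddle point by three tenths of a kcal/mol.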